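`[BH3-:5][NH3+:6].C[Si](C)(C)C[CH:3]=[O:8]`

To get from the starting pair to the products, H5-C3 and H6-O8 have to be made, and B5-H5 and H6-N6 have to be broken. That makes two bonds that form and two that break, all in the same step, and C3-O8 drops to a single bond. The whole change as drawn is `[BH3-:5][NH3+:6].C[Si](C)(C)C[CH:3]=[O:8]>>[BH2:5][NH2:6].C[Si](C)(C)C[CH2:3][OH:8]`.

On the left stand two molecules. One is ammonia borane, `[BH3-][NH3+]`, labelled `[BH3-:5][NH3+:6]`: boron B5 is joined to nitrogen N6, with three hydrogens on each, a formal minus charge on B5 and a formal plus charge on N6. Of those six hydrogens, two take part: H5 on boron and H6 on nitrogen. The other four stay where they are.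

The other molecule is an aldehyde, `C[Si](C)(C)CC=O`, labelled `C[Si](C)(C)C[CH:3]=[O:8]`. Its carbonyl carbon C3 carries one hydrogen and a methylene group, and that methylene carries a trimethylsilyl group, a silicon with three methyl groups on it. The silicon is therefore one carbon away from C3. O8 is the carbonyl oxygen and has no other neighbour.

On the right, ammonia borane has become aminoborane, `BN`, labelled `[BH2:5][NH2:6]`: B5 and N6 are still joined, with two hydrogens on each, and the formal charges are gone. The aldehyde has become an alcohol, `C[Si](C)(C)CCO`, labelled `C[Si](C)(C)C[CH2:3][OH:8]`. C3 is now a methylene carbon with two hydrogens, one of them the former H5, and O8 is a hydroxyl oxygen holding the former H6. The trimethylsilyl group ends up where it began, on the methylene next to C3, so a two-carbon chain now runs from the silicon to the hydroxyl oxygen. The silicon and its methylene are part of none of the bonds that change.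

This reaction's class has a card, which rests on 43 reactions of our own computing; each is, as drawn, a transfer of two hydrogens from an amine borane to a carbonyl group, and has a path that joins its two ends; all of them pair ammonia borane or an amine borane with an aliphatic aldehyde. Energies are electronic energies at ωB97M-V/def2-TZVP//B3LYP-D3(BJ)/def2-SVP in the gas phase; a barrier counts from the separated molecules. From 0.8 kcal/mol to 5.4 kcal/mol run the middle eight tenths of the card's barriers; the median of all is 2.9 kcal/mol. Tried on its own members, each left out in turn, the median of the others misses the calculated barrier by 1.8 kcal/mol on the mean; 65% of these estimates lie within two kcal/mol. For this reaction the estimate, the median of the other members, is 2.9 kcal/mol. Computed for this reaction itself, the barrier is 6.4 kcal/mol. Among the card's barriers this one lies over the upper end of the span that holds eight of ten. The estimate came out 3.5 kcal/mol too low, a miss larger than the card's mean error of 1.8 kcal/mol. At the saddle point, H6-O8: between 1.33 Å and 1.41 Å in eight of ten of the card's reactions, 1.38 Å by the card's estimate, 1.33 Å in the calculation; H5-C3: between 1.36 Å and 1.42 Å in eight of ten of the card's reactions, 1.39 Å by the card's estimate, 1.41 Å in the calculation; H6-N6: between 1.13 Å and 1.16 Å in eight of ten of the card's reactions, 1.14 Å by the card's estimate, 1.17 Å in the calculation; B5-H5: between 1.35 Å and 1.38 Å in eight of ten of the card's reactions, 1.37 Å by the card's estimate, 1.36 Å in the calculation. By how far its bonds have changed, this is an early transition state.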